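Start with what the drawing shows. The reactant `[CH3:2]/[N:7]=[C:6]1/COCO1` is a five-membered ring holding two oxygen atoms, and its carbon C6 carries a double bond out of the ring to the nitrogen N7. C6 is joined inside the ring to an oxygen on one side and to a methylene group on the other. N7 bears a methyl group, whose carbon is C2, and H2 is one of the hydrogens on that carbon. In the product `[CH2-:2][NH:7][C:6]1=[O+]COC1` the hydrogen has moved to the neighbouring atom. C2-H2 breaks and N7-H2 forms. As drawn, C2 is left with a negative formal charge, the ring oxygen next to C6 takes a positive one as its bond to C6 rises to a double bond, and N7-C6 drops to a single bond. The three reacting atoms C2, H2 and N7 make up a three-membered ring at the transition state.

What would one expect from these structures alone? The forecaster reasoned that a methyl carbon next to nitrogen is a poor home for negative charge, so that the product should lie high above the reactant. It reasoned further that a hydrogen hopping between two directly joined atoms would pass through a spot where it is poorly held by both. From these two costs it expected a steep climb. The forecaster argued that a product so high in energy should lend its looks to the transition state. It expected the stretch of the bond from carbon to hydrogen to fill the opening of the motion, and it expected the bond from nitrogen to hydrogen to tighten only near the top. The forecaster pictured the hydrogen shift and the shuffling of charge as one continuous motion, and it expected no resting place on the way.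

Now along the path, with two conventions set down beforehand. For the energies, the level is B3LYP-D3(BJ)/def2-SVP in the gas phase and the energies are given in electronic energy, unless something else is named; a barrier is counted from the minimum at the reactant end of the path. For the bonds, by bond order is meant the Wiberg bond order in the IAO basis.

The place to look is the triangle, and in it the distance of H2 from each of its two partners. At a point on the reactant side, 22% into the stretch of the path in which the bonds change, the electronic energy at B3LYP-D3(BJ)/def2-SVP in the gas phase stands at 52.7 kcal/mol above the minimum at the reactant end of the path; N7-H2 is 1.40 Å long (bond order 0.13), C2-H2 is 1.23 Å long (0.78).

Where is the top? The calculation gives a barrier of 77.7 kcal/mol in electronic energy above the minimum at the reactant end of the path at B3LYP-D3(BJ)/def2-SVP in the gas phase, and beside it a barrier of 82.1 kcal/mol in electronic energy above the minimum at the reactant end of the path at ωB97M-V/def2-TZVP//B3LYP-D3(BJ)/def2-SVP in the gas phase. On the height, the blind forecast of 68.0 kcal/mol for the barrier in electronic energy above the minimum at the reactant end of the path at B3LYP-D3(BJ)/def2-SVP in the gas phase came out 9.7 kcal/mol too low. The calculation finds that the transition state lies at 62% of the stretch of the path in which the bonds change. On the position, the blind forecast that the transition state would be late holds: judged by how far the bond changes have come, the transition state is late.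

Beyond the top the same two distances are again what to watch, now with H2 on the nitrogen side of the triangle. There, 76% into the stretch of the path in which the bonds change, the electronic energy at B3LYP-D3(BJ)/def2-SVP in the gas phase stands at 75.5 kcal/mol above the minimum at the reactant end of the path; N7-H2 is 1.08 Å long (bond order 0.70), C2-H2 is 1.58 Å long (0.17).

Do the two bonds to H2 change one after the other? The calculation finds that C2-H2 reaches half of its change at 50% of the stretch of the path in which the bonds change, and that N7-H2 reaches half of its change at 52% of that stretch. On the sequence, the blind forecast that C2-H2 would change before N7-H2 along the path stays open: the calculation does not settle it.

What remains is the shape of the path between its two ends, and on that question the forecast that the path would run in one stage holds: the path runs in one stage.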